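Two bonds matter in `CC[S:4][O:7][CH2:1][C:5]#[C:6]CC#N>>CC[S@@:4](=[O:7])[C:6](CC#N)=[C:5]=[CH2:1]`: you have to make C6-S4 and break C1-O7. As drawn, from left to right, this step is a [2,3]-sigmatropic rearrangement of a propargylic sulfenate to an allenyl sulfoxide. What do you start from? In `CC[S:4][O:7][CH2:1][C:5]#[C:6]CC#N`, S4 is a divalent sulfur with an ethyl group on one side and O7 on the other. O7 is bonded to the methylene carbon C1, and C1 is attached to C5, one end of the triple bond C6-C5. The other alkyne carbon, C6, carries a second methylene group, and that methylene bears the cyano group. Which atoms does the new bond join? It joins S4 to C6, the alkyne carbon that has no bond to C1. Which atoms take part? S4, O7, C1, C5 and C6 are the reacting atoms, and at the saddle point they form a ring of five atoms. What is new in `[CH2:1]=[C:5]=[C:6](CC#N)[S@:4](=[O:7])CC`? O7-S4 is a double bond there, and S4 is bonded to C6. C6-C5 and C5-C1 are the two double bonds of the allene, with C5 at its centre and C1 as its methylene end. Geometries from B3LYP-D3(BJ)/def2-SVP; on them electronic energies in the gas phase, barriers from the reactant at its lowest located minimum. Between M06-2X/def2-TZVP and ωB97M-V/def2-TZVP this step's barrier moves by -2.6 kcal/mol: from 19.5 kcal/mol to 16.9 kcal/mol. In its class 138 steps are computed alike, median move -1.9 kcal/mol; eight of ten moves range from -2.5 kcal/mol to -1.2 kcal/mol: this step lies under the lower end of that span. The ωB97M-V/def2-TZVP barrier of a next step computed alike is estimated from its M06-2X/def2-TZVP barrier by adding the class's median, and 0.7 kcal/mol is the allowance: eight of ten or more of the counted steps lay inside. The bare distance between this step's two barriers is 2.6 kcal/mol; the sum with the median is 17.6 kcal/mol, 0.7 kcal/mol the distance left: within the allowance; that allowance is the span's longer side from the median: a step can lie beyond the end nearer the median and within the allowance. This step is not among the 138 steps counted.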